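On seeing `C[C@H:8]1[CH:1]=[C:6](c2cccc(F)c2)[CH2:9][C:5]1=[O:4]>>C/[CH:8]=[CH:1]/[C:6](c1cccc(F)c1)=[CH2:9].[C-:5]#[O+:4]`, the forecaster thought of the carbonyl carbon C5 and of its two ring neighbours, C8 and C9. As drawn, from left to right, this step is a cheletropic loss of carbon monoxide from a cyclic ketone to a diene.

What can be read straight from the drawing comes in here. The reactant is a five-membered ring ketone with one ring double bond. C5 carries the oxygen O4 and is joined to C8 and C9. C8 bears a methyl group, C9 is a methylene carbon, and C6 bears the fluorophenyl group. Going from left to right, C8-C5 and C9-C5 break, C8-C1 and C6-C9 each rise to a double bond, C5-O4 rises to a triple bond, and C1-C6 drops to a single bond. Three questions open from there: how high the barrier is, how far the two breaking bonds stretch, and what the transition state looks like.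

For the barrier, the forecaster reasoned that carbon-carbon bonds to a carbonyl carbon were strong and that breaking them should be costly. It reasoned that the substituents should help somewhat. The methyl group on C8 should make that carbon a better-stabilised centre as its bond loosens. The fluorophenyl group on C6 should extend the conjugation of the forming diene and ease the transition state relative to the unsubstituted ring. The forecaster concluded that the barrier would sit a little below that of the bare ring system.

For the lengths, the forecaster argued that the two alpha carbons differ in substitution, so that the two bonds should stretch unequally. The bond from C5 to the methyl-bearing C8 was expected to be the more easily loosened one and to stretch further at the transition state. The bond to the methylene carbon C9 would stay shorter, though both should lie beyond a normal single bond. The forecaster pictured both bonds partly broken and the diene only partly formed at that point. The forecaster concluded that the transition state should be central, neither clearly early nor clearly late.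

Each of these claims can now be put to the test, starting with the geometry. A stretch needs a starting length. The path opens with a C8-C5 distance of 1.54 Å at the reactant end of the path and a C9-C5 distance of 1.53 Å. Then the saddle point: how far has C8-C5 gone? The optimised structure has a C8-C5 distance of 2.18 Å at the transition state, and the forecast of 2.25 Å for C8-C5 came out 0.07 Å too long, which counts as a hit. What of the other bond, from C5 to C9? The same structure shows a C9-C5 distance of 2.05 Å, and the forecast of 2.05 Å for C9-C5 came out exactly right, which counts as a hit.

The next thing to know is how much bonding is left at that point. Here by bond order is meant the Wiberg bond order in the IAO basis, by charge the IAO charge, at B3LYP-D3(BJ)/def2-SVP. The saddle point has C8-C5 with a bond order of 0.36 at the transition state and C9-C5 with a bond order of 0.45. Along the ring carbons it has C8-C1 with a bond order of 1.42, C6-C9 with a bond order of 1.35 and C1-C6 with a bond order of 1.37. The carbonyl group has C5-O4 with a bond order of 2.25. Has the carbonyl carbon changed in charge on the way? The calculation has a charge of 0.39 e on C5 at the reactant end of the path, and then a charge of 0.20 e on C5 at the transition state.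

How far have the two breaking bonds come, measured against their whole change? C8-C5 has made 62% of its change in bond order, and C9-C5 has made 54% of its change in bond order. On average the two breaking bonds stand at 58% of their change in bond order, alongside a synchronicity of 0.93 at the transition state. Along the path the bonds change in one stage. As for the position of the saddle point on the path, the blind forecast that the transition state would be central holds: this is a central transition state.

Only the energies remain, and they need a stated convention: energies are given in electronic energy at M06-2X/def2-TZVP//B3LYP-D3(BJ)/def2-SVP in the gas phase, unless something else is named, and a barrier is counted from the reactant at its lowest located minimum. What does the whole change cost, once the diene and carbon monoxide stand apart? The calculation gives a reaction energy of 23.7 kcal/mol in electronic energy between the separate, relaxed molecules of the two sides at M06-2X/def2-TZVP//B3LYP-D3(BJ)/def2-SVP in the gas phase. And how high is the pass on the way there? The step has a 52.7 kcal/mol barrier in electronic energy above the reactant at its lowest located minimum at M06-2X/def2-TZVP//B3LYP-D3(BJ)/def2-SVP in the gas phase. The blind forecast of 45.0 kcal/mol for the barrier in electronic energy above the reactant at its lowest located minimum at M06-2X/def2-TZVP//B3LYP-D3(BJ)/def2-SVP in the gas phase came out 7.7 kcal/mol too low.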